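I start with what is drawn. The dipole is `O=C1CC[N+:1](=[CH2:3])[N-:6]1`. It is a five-membered ring. N1 carries the positive charge and the exocyclic methylene C3. N6 carries the negative charge and stands next to the carbonyl carbon. C3 has no substituent beyond its two hydrogens. The partner is `C/[CH:5]=[CH:7]\CC#N`, a cis alkene. C5 carries the methyl group. C7 carries the cyanomethyl group, with the cyano group one carbon away from the alkene.

Now the fork. The alkene can meet the dipole in two orientations. Turned one way, it gives `O=C1CC[N+:1](=[CH2:3])[N-:6]1.C/[CH:5]=[CH:7]\CC#N>>C[C@@H:5]1[CH2:3][N:1]2CCC(=O)[N:6]2[C@@H:7]1CC#N`. Here C3-C5 and N6-C7 form, and the methyl-bearing carbon ends up at carbon. Turned the other way, it gives `O=C1CC[N+:1](=[CH2:3])[N-:6]1.C/[CH:5]=[CH:7]\CC#N>>C[C@@H:5]1[N:6]2C(=O)CC[N:1]2[CH2:3][C@@H:7]1CC#N`. Here C3-C7 and N6-C5 form, and the methyl-bearing carbon ends up at nitrogen. Either way two bonds form, and C3-N1 drops to a single bond. C5-C7 drops to a single bond as well. Each orientation also comes in two shapes, endo and exo. That makes four paths, and I will keep their full names: endo at carbon, exo at nitrogen, endo at nitrogen, exo at carbon, each with the methyl-bearing carbon as its reference.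

I take up a blind forecast before touching any number. The forecaster reasoned that N6 would be the nucleophilic end of the dipole and C3 the electrophilic end. The forecaster reasoned that the cyano group would pull electron density inductively toward itself. It reasoned that C7 would then be better able to carry partial negative charge. Charge matching should therefore join N6 to C5 and C3 to C7. The forecaster thought that the smaller methyl group should also go next to N6, with its ring and carbonyl group. The forecaster expected that this preference for methyl at nitrogen would outweigh the distinction between endo and exo. The forecaster reasoned that the choice between endo and exo would be purely a matter of space. It expected that exo would lie lower in both orientations. The forecaster expected that the cyanomethyl group next to N6 would penalise the methyl-at-carbon pair further.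

Unless something else is named, barriers are counted from the separated molecules and given in electronic energy, in the gas phase, at ωB97M-V/def2-TZVP//B3LYP-D3(BJ)/def2-SVP. Now the four barriers: the blind forecast that the barriers would rise in the order the exo methyl-bearing carbon at nitrogen path, the endo methyl-bearing carbon at nitrogen path, the exo methyl-bearing carbon at carbon path and the endo methyl-bearing carbon at carbon path does not hold: in rising order of the barrier in electronic energy above the separated molecules at ωB97M-V/def2-TZVP//B3LYP-D3(BJ)/def2-SVP in the gas phase: the exo methyl-bearing carbon at carbon path, 7.2 kcal/mol, and the exo methyl-bearing carbon at nitrogen path, 7.2 kcal/mol, about the same; the endo methyl-bearing carbon at carbon path, 8.8 kcal/mol; the endo methyl-bearing carbon at nitrogen path, 10.9 kcal/mol.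

I go to the transition states one at a time. The bond orders are of Wiberg's kind, in the IAO basis, at B3LYP-D3(BJ)/def2-SVP. I begin with the endo path that has the methyl-bearing carbon at carbon. C3-C5 has made 45% of its change in bond order at the transition state of the endo methyl-bearing carbon at carbon path, and N6-C7 has made 30% of its change in bond order. I write down a synchronicity of 0.81 at the transition state of the endo methyl-bearing carbon at carbon path.

Next I take the exo path with the methyl-bearing carbon at nitrogen. C3-C7 has made 40% of its change in bond order at the transition state of the exo methyl-bearing carbon at nitrogen path, and N6-C5 has made 30% of its change in bond order. Beside that I note a synchronicity of 0.86 at the transition state of the exo methyl-bearing carbon at nitrogen path.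

Then its endo partner. C3-C7 has made 43% of its change in bond order at the transition state of the endo methyl-bearing carbon at nitrogen path, and N6-C5 has made 33% of its change in bond order. Here I record a synchronicity of 0.87 at the transition state of the endo methyl-bearing carbon at nitrogen path.

The fourth path remains. C3-C5 has made 39% of its change in bond order at the transition state of the exo methyl-bearing carbon at carbon path, and N6-C7 has made 28% of its change in bond order. I add a synchronicity of 0.84 at the transition state of the exo methyl-bearing carbon at carbon path.

Where do these four saddle points sit along their paths? The transition state is early in all four paths.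

Now I set the two exo paths side by side. The barrier in electronic energy above the separated molecules at ωB97M-V/def2-TZVP//B3LYP-D3(BJ)/def2-SVP in the gas phase of the exo methyl-bearing carbon at nitrogen path and that of the exo methyl-bearing carbon at carbon path lie 0.0 kcal/mol apart, which counts as about the same. The exo methyl-bearing carbon at nitrogen path and the exo methyl-bearing carbon at carbon path lie too close to name a winner.

I keep the exo path at nitrogen as my reference for the two endo paths. The barrier in electronic energy above the separated molecules at ωB97M-V/def2-TZVP//B3LYP-D3(BJ)/def2-SVP in the gas phase of the endo methyl-bearing carbon at carbon path lies 1.6 kcal/mol above that of the exo methyl-bearing carbon at nitrogen path. The barrier in electronic energy above the separated molecules at ωB97M-V/def2-TZVP//B3LYP-D3(BJ)/def2-SVP in the gas phase of the endo methyl-bearing carbon at nitrogen path lies 3.7 kcal/mol above that of the exo methyl-bearing carbon at nitrogen path. Across the four I get a range of 3.7 kcal/mol between the lowest and the highest value of the barrier in electronic energy above the separated molecules at ωB97M-V/def2-TZVP//B3LYP-D3(BJ)/def2-SVP in the gas phase in the series.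

One more set of barriers remains to be read. I note a barrier on the exo methyl-bearing carbon at carbon path of 2.2 kcal/mol in electronic energy above the separated molecules at B3LYP-D3(BJ)/def2-SVP in the gas phase. Next comes a barrier on the exo methyl-bearing carbon at nitrogen path of 2.4 kcal/mol in electronic energy above the separated molecules at B3LYP-D3(BJ)/def2-SVP in the gas phase. Then comes a barrier on the endo methyl-bearing carbon at carbon path of 2.6 kcal/mol in electronic energy above the separated molecules at B3LYP-D3(BJ)/def2-SVP in the gas phase. And there is a barrier on the endo methyl-bearing carbon at nitrogen path of 4.3 kcal/mol in electronic energy above the separated molecules at B3LYP-D3(BJ)/def2-SVP in the gas phase.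

Now the reaction energies. In rising order of the reaction energy in electronic energy between the separate, relaxed molecules of the two sides at ωB97M-V/def2-TZVP//B3LYP-D3(BJ)/def2-SVP in the gas phase: the endo methyl-bearing carbon at carbon path, -48.6 kcal/mol; the exo methyl-bearing carbon at carbon path, -47.5 kcal/mol, and the endo methyl-bearing carbon at nitrogen path, -47.3 kcal/mol, and the exo methyl-bearing carbon at nitrogen path, -47.3 kcal/mol, about the same.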